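What can be read off before anything is computed? The first molecule is `C1C[N+:9]([O-:2])=[CH:3]C1`, a five-membered ring. N9 carries O2 and a formal positive charge, O2 carries a formal negative charge, and C3 is double-bonded to N9. C3 bears one hydrogen and a ring methylene. The second molecule is `C/[CH:6]=[CH:7]/C`, in which C6 and C7 share a double bond, each carrying one methyl group and one hydrogen, and the two methyl groups are drawn trans.

Which bonds have to be made? The drawings demand two: C3-C6 and O2-C7. The product then holds a new five-membered ring of O2, N9, C3, C6 and C7, fused to the old ring through the N9-C3 edge. C3-N9 drops to a single bond and C6-C7 drops to a single bond. The formal charges are gone from the product as drawn.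

Where, then, is the fork, if both paths form C3-C6 and O2-C7? It has to lie in the configuration of the new centres. Path 1 is drawn as `C1C[N+:9]([O-:2])=[CH:3]C1.C/[CH:6]=[CH:7]/C>>C[C@@H:6]1[C@@H:3]2CCC[N:9]2[O:2][C@H:7]1C`. Path 2 is drawn as `C1C[N+:9]([O-:2])=[CH:3]C1.C/[CH:6]=[CH:7]/C>>C[C@@H:6]1[C@H:3]2CCC[N:9]2[O:2][C@H:7]1C`. The two products, `C[C@H:6]1[C@H:7](C)[O:2][N:9]2CCC[C@@H:3]12` and `C[C@H:6]1[C@H:7](C)[O:2][N:9]2CCC[C@H:3]12`, are told apart by the configuration at C3. In the labelled drawings, C6 and C7 carry the same configuration on both sides of the fork. What has to be known next is what that one centre does to the height of each barrier.

Can the structures alone say which path should have the lower barrier? The forecaster reasoned that the methyl group on C6 in path 1 would stand close to the ring methylene on C3. The forecaster argued that this contact would burden the forming C3-C6 bond. The forecaster thought that the methyl group on C7 in path 2 would lie beside O2, a small partner. The forecaster reasoned that the forming O2-C7 bond would tolerate that neighbour. The forecaster expected that path 2 would have the lower barrier, and it guessed a definite size for the gap.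

Here the level is ωB97M-V/def2-TZVP//B3LYP-D3(BJ)/def2-SVP in the gas phase, energies are told in electronic energy and a barrier is measured from the separated molecules, save where something else is named. The blind forecast that path 2 would have the lower barrier does not hold: the barrier in electronic energy above the separated molecules at ωB97M-V/def2-TZVP//B3LYP-D3(BJ)/def2-SVP in the gas phase on path 1, 14.5 kcal/mol, is lower than that on path 2, 15.9 kcal/mol. On the size of the gap, the blind forecast of 1.5 kcal/mol for the gap by which path 2 would lie below the other, both barriers taken in electronic energy above the separated molecules at ωB97M-V/def2-TZVP//B3LYP-D3(BJ)/def2-SVP in the gas phase, came out 2.9 kcal/mol too large.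

With both barriers standing from one common zero, a sceptic still wants the ranking stated plainly. Path 1 is favoured over path 2, of the paths computed. Stated as a gap, the barrier in electronic energy above the separated molecules at ωB97M-V/def2-TZVP//B3LYP-D3(BJ)/def2-SVP in the gas phase of path 1 lies 1.4 kcal/mol below that of path 2.

What about the far end of each path, the products measured against the two starting molecules? The reaction energy in electronic energy between the separate, relaxed molecules of the two sides at ωB97M-V/def2-TZVP//B3LYP-D3(BJ)/def2-SVP in the gas phase on path 1, -33.0 kcal/mol, is higher than that on path 2, -34.5 kcal/mol.

That leaves the transition states themselves. On both paths the reacting atoms form a ring of five atoms there. What is needed now is a measure of how far the forming bonds have come and where the charge sits. For that, by bond order is meant the Wiberg bond order in the IAO basis, by charge the IAO charge, at B3LYP-D3(BJ)/def2-SVP. Can progress, charge or synchronicity tell the two structures apart? The two paths are about the same in the mean share of their change in bond order that the two forming bonds have made, the charge on C3, the charge on O2, the charge on C6, the charge on C7 and the synchronicity, all at the transition state.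

And within path 1, how do the two forming bonds stand against each other? At the transition state of path 1, C3-C6 and O2-C7 are about equally far along.

One question remains for anyone wary of a single method: how far does the gap hang on the level? The barrier in electronic energy above the separated molecules at B3LYP-D3(BJ)/def2-SVP in the gas phase on path 1, 9.4 kcal/mol, is lower than that on path 2, 10.7 kcal/mol.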